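`CO[C:5](C)=[C:4]=O.FC(F)(F)[CH:1]=[O:9]>>CO[C@@:5]1(C)[C:4](=O)[O:9][C@@H:1]1C(F)(F)F`

`CC(C)[C:5](C)=[C:4]=O.FC(F)(F)[CH:1]=[O:9]>>CC(C)[C@:5]1(C)[C:4](=O)[O:9][C@H:1]1C(F)(F)F`

The two reactions drawn here belong to one class: read from left to right, each is a [2+2] cycloaddition of a ketene with a carbonyl compound to a beta-lactone.

One group on C5 is all that separates the two reactions: the methoxy member has a methoxy group there, joined through its oxygen, and the isopropyl member has an isopropyl group, joined through its central carbon. C5 is the end carbon of the ketene, and it carries a methyl group in both members. A double bond links C5 to C4, the middle carbon of the ketene, and C4 has a double bond to its own oxygen. The partner is the same in both reactions: an aldehyde with carbonyl carbon C1 and carbonyl oxygen O9, where C1 also bears one hydrogen and a trifluoromethyl group. Two bonds form, C5-C1 and C4-O9. C5-C4 drops to a single bond, and so does C1-O9. The changed group stands on an atom that gains a bond. Every atom of the ketene and the aldehyde ends up in the product. Each product is a beta-lactone, a four-membered ring of three carbons and one oxygen with a carbonyl group in it. C5 keeps its methyl group and the changed group, C1 keeps its hydrogen and trifluoromethyl group, and both are stereocentres as drawn.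

The two barriers have the same kind of zero: the separated molecules; all barriers here are electronic energies in the gas phase; both levels use one set of geometries, optimised at B3LYP-D3(BJ)/def2-SVP; gaps of 1.0 kcal/mol or less are left uncalled.

At B3LYP-D3(BJ)/def2-SVP one finds a barrier of 7.7 kcal/mol for the methoxy member and of 16.3 kcal/mol for the isopropyl member: the methoxy member has the lower barrier, by 8.6 kcal/mol.

At B3LYP-D3(BJ)/def2-TZVP the barrier is 12.1 kcal/mol for the methoxy member and 20.8 kcal/mol for the isopropyl member, a gap of 8.7 kcal/mol with the methoxy member as the lower.

Going from B3LYP-D3(BJ)/def2-SVP to B3LYP-D3(BJ)/def2-TZVP, the barrier of the methoxy member moves by +4.4 kcal/mol, that of the isopropyl member by +4.5 kcal/mol; the gap between the two, counted as the isopropyl member's barrier less the methoxy member's, changes from +8.6 kcal/mol to +8.7 kcal/mol, by 0.1 kcal/mol.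

Among 461 counted pairs that 357 reactions of the class form, barriers move by 2.8 kcal/mol in the median, gaps by 0.4 kcal/mol, each taken without its sign; in eight of ten pairs the gap moves by 0.8 kcal/mol at most; of the 338 pairs whose gap is called at B3LYP-D3(BJ)/def2-SVP, the order at B3LYP-D3(BJ)/def2-TZVP is the same in 323, the reverse in none and too close to call in 15; this pair is one of those counted.

With a further pair of the class in view, the estimate of the gap at B3LYP-D3(BJ)/def2-TZVP is the gap at B3LYP-D3(BJ)/def2-SVP, to within 0.8 kcal/mol in eight cases of ten; the barriers themselves move at least twice as far: 2.8 kcal/mol in the median against 0.4 kcal/mol; none of these numbers says how accurate either level is.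

Worked on this pair: a move of 0.1 kcal/mol, within the allowance of 0.8 kcal/mol; the order of the two holds, with the methoxy member the lower at B3LYP-D3(BJ)/def2-SVP as at B3LYP-D3(BJ)/def2-TZVP.

How often such an estimate holds was counted on some computed cases of the class; for further cases it may hold less often.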